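`O=[C:6]1[O:3][CH2:9][C@@H:4]1C(F)(F)F>>O=[C:6]=[CH:4]C(F)(F)F.[O:3]=[CH2:9]`

`O=[C:6]1[O:3][CH2:9][C@H:4]1c1ccccn1>>O=[C:6]=[CH:4]c1ccccn1.[O:3]=[CH2:9]`

Each of the two reactions drawn here, read from left to right, is a [2+2] cycloreversion of a beta-lactone to a ketene and a carbonyl compound.

The two structures differ at a single position: the group on C4 is trifluoromethyl in the trifluoromethyl member and 2-pyridyl in the 2-pyridyl member, where the pyridine ring is attached through the carbon next to its nitrogen. Each reactant is built on a four-membered ring that carries one carbonyl oxygen outside the ring. Going round the ring, the carbonyl carbon C6 is joined to the ring oxygen O3, O3 to the methylene carbon C9, C9 to C4, and C4 back to C6. In both reactions C4-C9 breaks and O3-C6 breaks; these two bonds lie opposite each other in the ring, and no new bond joins atoms that were previously apart. C4-C6 rises to a double bond, and C9-O3 rises to a double bond. The varied group stands directly on C4, an atom that gives up its bond to C9, and it stays on that atom. The ring thus comes apart into two molecules. C4 and C6 make up the ketene, with the carbonyl oxygen on C6 and a hydrogen and the varied group on C4. O3 and C9 leave as formaldehyde, the second product of both reactions.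

The zero of both barriers is the reactant at its lowest located minimum; gaps of 1.0 kcal/mol or less are left uncalled; no structure is optimised anew for either level: the geometries are those of B3LYP-D3(BJ)/def2-SVP; electronic energy and the gas phase hold for every barrier here. The trifluoromethyl member comes to a barrier of 60.9 kcal/mol at M06-2X/def2-TZVP, the 2-pyridyl member to one of 57.6 kcal/mol, a gap of 3.3 kcal/mol with the 2-pyridyl member as the lower. At ωB97M-V/def2-TZVP one finds a barrier of 60.5 kcal/mol for the trifluoromethyl member and of 59.0 kcal/mol for the 2-pyridyl member; the gap is 1.5 kcal/mol, and the lower barrier is the 2-pyridyl member's. The trifluoromethyl member's barrier moves by -0.4 kcal/mol from M06-2X/def2-TZVP to ωB97M-V/def2-TZVP, the 2-pyridyl member's by +1.4 kcal/mol; taken as the 2-pyridyl member's barrier less the trifluoromethyl member's, the gap is -3.3 kcal/mol at M06-2X/def2-TZVP and -1.5 kcal/mol at ωB97M-V/def2-TZVP, a move of 1.8 kcal/mol. With 170 pairs of 138 reactions of this class counted, a gap moves by 0.5 kcal/mol in the median where a barrier moves by 0.6 kcal/mol (sizes alone), and by 0.9 kcal/mol or less in eight pairs of ten; the order that is called at M06-2X/def2-TZVP, in 134 pairs, stands at ωB97M-V/def2-TZVP in 115, is turned round in none and is too close to call in 19; this pair is among those counted. For a further pair of this class, what the gap is at M06-2X/def2-TZVP serves as the estimate at ωB97M-V/def2-TZVP, and 0.9 kcal/mol is what eight of ten keep within; the barriers themselves move somewhat further: 0.6 kcal/mol in the median against 0.5 kcal/mol, less than twice as far; these numbers are on the change of level alone, not on how true either level is. Here the gap moves by 1.8 kcal/mol and so lies beyond the 0.9 kcal/mol that eight of ten keep; the 2-pyridyl member has the lower barrier at M06-2X/def2-TZVP and at ωB97M-V/def2-TZVP alike: the order holds.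

How often such an estimate holds was counted on some computed cases of the class; for further cases it may hold less often.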